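Let us put the step on the board: `o1cc(c(cc1/[CH:2]=[CH:3]/C(=O)OCC)=O)O.[CH:5]1C[CH:1]=[CH:4][CH:8]=1>>[CH:4]1=[CH:8][C@H:5]2C[C@@H:1]1[C@H:3](C(=O)OCC)[C@H:2]2c1occ(O)c(=O)c1`. The forecaster thought the alkene was the place to look.

We read the drawing slowly. The alkene carbons of the substrate are C2 and C3. The ester group stands on C3, and the six-membered ring stands on C2. The cyclopentadiene is a five-membered ring with double bonds at C5-C8 and C4-C1, and a methylene carbon joins C5 to C1. The drawing shows a Diels-Alder reaction. In the product C2-C5 and C3-C1 are new bonds. C3-C2, C5-C8 and C4-C1 each drop to a single bond, and C8-C4 turns into a double bond. The methylene carbon forms the bridge of the product.

Now let us follow the reasoning made from structures. The forecaster reasoned that the alkene carried an acceptor at each end. It thought both groups would lower the empty orbital of the alkene, and that this should make it a better partner than a simple acrylate. The forecaster argued that the trans arrangement would carry a cost, since one substituent had to point toward the diene in either orientation. That cost was expected to offset part of the electronic gain. The forecaster assumed that the bound partners would enjoy real stabilization. It expected part of that to be lost at the saddle point. The forecaster concluded with a figure for the barrier on those grounds.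

For the two new bonds, the forecaster reasoned that the two acceptors would pull in opposite directions, so that polarization of the alkene should be largely cancelled. The forecaster judged that attack at C2 would send developing charge into the ester group, while attack at C3 would send it into the ring. It judged the ester group to be the slightly better sink. The forecaster concluded that C2 should be marginally the more electrophilic carbon, and it expected C2-C5 to be a little shorter than C3-C1. Both lengths were expected to lie close to one common value.

Now we turn to the calculation. OrbMol v2 (a neural network potential) provided both energies and geometries. The potential imitates ωB97M-V with def2-TZVPD. A small network trained on like steps at the potential's target DFT level corrected both geometries and energies. Gas-phase electronic energy is meant, counted from the complex of the two partners.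

What is the barrier? The step faces an 18.2 kcal/mol barrier. The blind guess of 15.0 kcal/mol for the barrier ended up 3.2 kcal/mol too low. On the product side we write down a -21.1 kcal/mol reaction energy, between the path's two minima. The barrier starts from a single arrangement and conformer of the partners, and a lower one is not ruled out.

Let us look next at the bonds. For these, the charges and the Wiberg bond orders were taken from GFN2-xTB. The two new bonds in the picture of the saddle point have a bond order of 0.30 for C2-C5 at the saddle point and a bond order of 0.34 for C3-C1. The alkene bond of the substrate stands at a bond order of 1.42 for C3-C2. Around the diene carbons we read a bond order of 1.46 for C5-C8, a bond order of 1.41 for C8-C4 and a bond order of 1.44 for C4-C1.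

What do the distances look like? The product has C2-C5 measuring 1.57 Å at the product end of the path and C3-C1 at 1.57 Å at the path's end. The saddle point has C2-C5 at 2.24 Å. The guess of 2.20 Å for C2-C5 turned out 0.04 Å too short. On the other new bond, C3-C1 at the saddle point, 2.16 Å, is shorter than C2-C5, 2.24 Å. The guess that C2-C5 would be the shorter of the two did not hold. The blind guess of 2.26 Å for C3-C1 at the transition state turned out 0.10 Å too long.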